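Question: what barrier do the available levels of theory give for this step, with the saddle point and the minima on both sides optimised at B3LYP-D3(BJ)/def2-SVP?

The structures come first: `CC(=O)/[CH:6]=[N+:1](\C)[CH2-:3].CO[C:7](C)=[CH2:8]>>CO[C@:7]1(C)[CH2:3][N:1](C)[C@H:6](C(C)=O)[CH2:8]1`. On the left, C6 carries an acetyl group and a hydrogen and is doubly bonded to N1. N1 carries a methyl group and the formal positive charge, and its neighbour C3 is a methylene end with the formal negative charge. In the partner, C7 carries a methoxy group and a methyl group, and C8 is the unsubstituted methylene end of the double bond. C6-C8 forms, C3-C7 forms, and C8-C7 and N1-C6 each drop to a single bond. The product as drawn has a five-membered ring of C7, C3, N1, C6 and C8, with the acetyl group on C6 and the methoxy and methyl groups on C7.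

As drawn, from left to right, this step is a 1,3-dipolar cycloaddition of an azomethine ylide to an alkene.

The saddle point in question is exo, with the acetyl carbonyl group s-cis to the reacting N1-C6 double bond. Every level other than the one of the optimisation is a single point on those structures. How high is the barrier at the level of the optimisation, and what is the reaction energy there? How far from that barrier does each single point stand?

The setting, unless another is named: electronic energy, B3LYP-D3(BJ)/def2-SVP, the gas phase, with a barrier measured from the separated molecules.

The answer begins with the level of the optimisation, which yields a barrier of 8.3 kcal/mol above the separated molecules, in electronic energy at B3LYP-D3(BJ)/def2-SVP in the gas phase. For the step as a whole the same calculation has a reaction energy of -48.7 kcal/mol between the separate, relaxed molecules of the two sides, in electronic energy at B3LYP-D3(BJ)/def2-SVP in the gas phase.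

Next the basis set is exchanged while the functional stays: B3LYP-D3(BJ)/6-31G(d), then B3LYP-D3(BJ)/def2-TZVP. The former single point yields a barrier of 7.6 kcal/mol above the separated molecules, in electronic energy at B3LYP-D3(BJ)/6-31G(d)//B3LYP-D3(BJ)/def2-SVP in the gas phase. Beside it stands a reaction energy of -50.2 kcal/mol between the separate, relaxed molecules of the two sides, in electronic energy at B3LYP-D3(BJ)/6-31G(d)//B3LYP-D3(BJ)/def2-SVP in the gas phase. How far does that barrier lie from the reference value? With B3LYP-D3(BJ)/def2-SVP as the reference, B3LYP-D3(BJ)/6-31G(d)//B3LYP-D3(BJ)/def2-SVP moves the barrier, counted from the separated molecules, by no more than 0.7 kcal/mol, in electronic energy in the gas phase: the two values count as about the same.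

And what of the second basis set? The barrier comes out as a barrier of 12.6 kcal/mol above the separated molecules, in electronic energy at B3LYP-D3(BJ)/def2-TZVP//B3LYP-D3(BJ)/def2-SVP in the gas phase. For the two sides this single point has a reaction energy of -40.5 kcal/mol between the separate, relaxed molecules of the two sides, in electronic energy at B3LYP-D3(BJ)/def2-TZVP//B3LYP-D3(BJ)/def2-SVP in the gas phase. With B3LYP-D3(BJ)/def2-SVP as the reference, B3LYP-D3(BJ)/def2-TZVP//B3LYP-D3(BJ)/def2-SVP gives a barrier, counted from the separated molecules, that is 4.3 kcal/mol higher, in electronic energy in the gas phase.

Three levels remain, taken one functional after another: B3LYP/6-31G(d), M06-2X/6-31G(d) and ωB97X-D/def2-TZVP. The opening one of the three yields a barrier of 18.0 kcal/mol above the separated molecules, in electronic energy at B3LYP/6-31G(d)//B3LYP-D3(BJ)/def2-SVP in the gas phase. With it comes a reaction energy of -40.2 kcal/mol between the separate, relaxed molecules of the two sides, in electronic energy at B3LYP/6-31G(d)//B3LYP-D3(BJ)/def2-SVP in the gas phase. With B3LYP-D3(BJ)/def2-SVP as the reference, B3LYP/6-31G(d)//B3LYP-D3(BJ)/def2-SVP gives a barrier, counted from the separated molecules, that is 9.7 kcal/mol higher, in electronic energy in the gas phase.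

The second of the three brings a barrier of 8.8 kcal/mol above the separated molecules, in electronic energy at M06-2X/6-31G(d)//B3LYP-D3(BJ)/def2-SVP in the gas phase. Its counterpart for the whole step is a reaction energy of -58.9 kcal/mol between the separate, relaxed molecules of the two sides, in electronic energy at M06-2X/6-31G(d)//B3LYP-D3(BJ)/def2-SVP in the gas phase. With B3LYP-D3(BJ)/def2-SVP as the reference, M06-2X/6-31G(d)//B3LYP-D3(BJ)/def2-SVP moves the barrier, counted from the separated molecules, by no more than 0.5 kcal/mol, in electronic energy in the gas phase: the two values count as about the same.

What remains is the third. The single point there has a barrier of 13.8 kcal/mol above the separated molecules, in electronic energy at ωB97X-D/def2-TZVP//B3LYP-D3(BJ)/def2-SVP in the gas phase. For the whole step it has a reaction energy of -52.3 kcal/mol between the separate, relaxed molecules of the two sides, in electronic energy at ωB97X-D/def2-TZVP//B3LYP-D3(BJ)/def2-SVP in the gas phase. With B3LYP-D3(BJ)/def2-SVP as the reference, ωB97X-D/def2-TZVP//B3LYP-D3(BJ)/def2-SVP gives a barrier, counted from the separated molecules, that is 5.5 kcal/mol higher, in electronic energy in the gas phase. Endo and exo go by the alkene's methyl group here, and not by its ether group.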